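A: Start from the drawn reactant, `[H]/N=[C:6]1/O[NH:2][C:5](=O)[CH:3]1C`. It is a five-membered ring. C6 carries the exocyclic imine and is bonded to the ring oxygen and to C3. C3 bears the methyl group and a hydrogen. C5 is the carbonyl carbon, sitting between C3 and N2, and N2 carries a hydrogen and is bonded to the ring oxygen.

B: And the products?

A: `C[CH:3]=[C:5]=O` and `[H]/N=[C:6]1/O[NH:2]1`. C3 and C5 leave as one fragment. N2, the oxygen and C6 stay as the other, a three-membered ring that keeps the imine on C6.

B: Then which bonds have to change?

A: C3-C6 breaks and N2-C5 breaks. N2-C6 forms. C3-C5 rises to a double bond. At the saddle point the reacting atoms N2, C5, C3 and C6 form a ring of four atoms.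

B: Where do the geometries come from?

A: The saddle point and the minima on both sides were optimised at B3LYP-D3(BJ)/def2-SVP. The other levels are single points on those structures.

B: So the open questions are these. How high is the barrier? How much does it move when the level changes? State the convention before any energy.

A: Here barriers are counted from the minimum at the reactant end of the path; unless something else is named they are given in electronic energy, in the gas phase, at B3LYP-D3(BJ)/def2-SVP.

B: Shifts, then. What happens once the same level is taken without its dispersion term?

A: For that change, in electronic energy in the gas phase, the change from B3LYP-D3(BJ)/def2-SVP to B3LYP/def2-SVP//B3LYP-D3(BJ)/def2-SVP moves the barrier, counted from the minimum at the reactant end of the path, by 0.3 kcal/mol, which counts as about the same.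

B: And on going to the remaining level?

A: There, in electronic energy in the gas phase, the change from B3LYP-D3(BJ)/def2-SVP to ωB97M-V/def2-TZVP//B3LYP-D3(BJ)/def2-SVP lowers the barrier, counted from the minimum at the reactant end of the path, by 1.3 kcal/mol.

B: Now the barriers themselves, in the same order of levels.

A: According to the calculation, the barrier in electronic energy above the minimum at the reactant end of the path in the gas phase, always with the saddle point and the minima on both sides as optimised at B3LYP-D3(BJ)/def2-SVP, comes to 97.7 kcal/mol at B3LYP-D3(BJ)/def2-SVP, 97.5 kcal/mol at B3LYP/def2-SVP and 96.5 kcal/mol at ωB97M-V/def2-TZVP.

B: And the energy change across the step, at the level of the geometries?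

A: The computed path ends with a reaction energy in electronic energy between the minima at the two ends of the path at B3LYP-D3(BJ)/def2-SVP in the gas phase that comes to 65.3 kcal/mol.

B: Without the dispersion term?

A: That single point yields a reaction energy in electronic energy between the minima at the two ends of the path at B3LYP/def2-SVP//B3LYP-D3(BJ)/def2-SVP in the gas phase that comes to 63.3 kcal/mol.

B: And the remaining level?

A: It comes out with a reaction energy in electronic energy between the minima at the two ends of the path at ωB97M-V/def2-TZVP//B3LYP-D3(BJ)/def2-SVP in the gas phase that comes to 61.7 kcal/mol.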